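Start with what the forecaster could see: the structures, and the bonds that change. What it could not see: any number of the calculation. I put myself in the same seat and read the drawing. The reaction as drawn is `O=C[C:8]([CH:5]=[CH2:7])=[CH2:4].c1cc(C[CH:3]=[O:9])co1>>O=C[C:8]1=[CH:5][CH2:7][O:9][C@H:3](Cc2ccoc2)[CH2:4]1`. As drawn, from left to right, this step is a hetero-Diels-Alder reaction of a diene with a heterodienophile. Partner A is `[CH2:7]=[CH:5][C:8](=[CH2:4])C=O`, which bears C4, C5, C7 and C8, and partner B is `[O:9]=[CH:3]Cc1ccoc1`, which bears C3 and O9.

I walk along partner A. C4 is a methylene end, double-bonded to C8. C8 carries the aldehyde group and is joined to C5. C5 is double-bonded to C7, the other methylene end. So the diene runs C4, C8, C5, C7, with its ends at C4 and C7. Now partner B. C3 is the aldehyde carbon, double-bonded to O9, and a methylene link joins it to a furan ring. The furan ring stays as it is in the drawing. Two bonds form: C4-C3 and C7-O9. They close a ring of six atoms in the product: C3, C4, C8, C5, C7 and O9. The drawing demands more. C8-C5 rises to a double bond. C4-C8 drops to a single bond. C5-C7 drops to a single bond. C3-O9 drops to a single bond.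

The forecaster reasoned from the electronics. The forecaster reasoned that the aldehyde on C8 would pull electron density out of the diene. It reasoned that the carbonyl of partner B would be electron poor as well. It thought that no strong donor-acceptor pairing would ease the step, and it assumed that no acid would help the carbonyl oxygen. The forecaster expected a barrier above that of an ordinary all-carbon case.

The forecaster turned next to the lengths. It argued that C3 would be the electrophilic end of the carbonyl. It mistook C4 for the more nucleophilic end of the diene, though the aldehyde on C8 makes C4 the electrophilic end. It concluded that C4-C3 would be the more advanced bond and the shorter one. The forecaster expected C7-O9 to be noticeably longer. Both bonds would be partly formed at the saddle point. The forecaster judged the transition state central.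

Now I open the computed saddle point. I take the carbon end of the new ring. The optimised structure has C4-C3 at 1.99 Å at the transition state. The forecast of 2.05 Å for C4-C3 is 0.06 Å longer than the calculated value and counts as a hit. I move to the oxygen end. In the same structure I find C7-O9 at 2.10 Å. The forecast of 2.32 Å for C7-O9 is 0.22 Å longer than the calculated value. For scale, the finished ring has C4-C3 at 1.53 Å at the product end of the path and C7-O9 at 1.41 Å. The reacting atoms form a ring of six atoms at the transition state, and its shape is endo.

Lengths alone are one measure, and I want a second. The bond orders are of Wiberg's kind, in the IAO basis and the charges are IAO charges, at B3LYP-D3(BJ)/def2-SVP. The chain of partner A comes next. Along it the transition state holds a C4-C8 bond order of 1.35 at the transition state, a C8-C5 bond order of 1.35 and a C5-C7 bond order of 1.51. The carbonyl of partner B is drawn double. At the saddle point it has a C3-O9 bond order of 1.44. Now the new bonds. I read a C4-C3 bond order of 0.49 and a C7-O9 bond order of 0.32. How far along is each? C4-C3 stands at 49% of its change in bond order, and C7-O9 stands at 33% of its change in bond order. At the transition state, C7-O9 is less advanced than C4-C3. Along the path the bonds change in one stage. One figure covers the pair: on average the two forming bonds stand at 41% of their change in bond order at the transition state. The blind forecast that the transition state would be central holds: the transition state is central.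

Which way does the charge run at the saddle point? Partner A has given up 0.16 e of charge at the transition state, and partner B has taken up 0.16 e of charge at the transition state. I line up the orbitals of the separate molecules too. Partner A has the HOMO of partner A at -6.9 eV at B3LYP-D3(BJ)/def2-SVP and the LUMO of partner A at -2.3 eV at B3LYP-D3(BJ)/def2-SVP. Partner B has the HOMO of partner B at -6.3 eV at B3LYP-D3(BJ)/def2-SVP and the LUMO of partner B at -0.8 eV at B3LYP-D3(BJ)/def2-SVP. Which pairing has the narrower gap? The gap from the HOMO of partner B to the LUMO of partner A at B3LYP-D3(BJ)/def2-SVP, 4.0 eV, is smaller than the gap from the HOMO of partner A to the LUMO of partner B at B3LYP-D3(BJ)/def2-SVP, 6.1 eV.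

Now the energies. What follows is electronic energy at M06-2X/def2-TZVP on geometries from B3LYP-D3(BJ)/def2-SVP in the gas phase, with each barrier counted from the separated molecules, wherever nothing else is named. The step as a whole comes with a reaction energy of -31.7 kcal/mol between the separate, relaxed molecules of the two sides, in electronic energy at M06-2X/def2-TZVP//B3LYP-D3(BJ)/def2-SVP in the gas phase. What does bending the partners cost, and what does their contact pay back? The 25.2 kcal/mol of electronic energy to distort partner A, the 14.7 kcal/mol of electronic energy to distort partner B and the electronic interaction energy of -25.1 kcal/mol between them add up to the barrier of 14.8 kcal/mol in electronic energy above the separated molecules at B3LYP-D3(BJ)/def2-SVP in the gas phase. One number remains, the height of the climb. The calculation arrives at a barrier that comes to 21.1 kcal/mol above the separated molecules, in electronic energy at M06-2X/def2-TZVP//B3LYP-D3(BJ)/def2-SVP in the gas phase. The blind forecast of 27.0 kcal/mol for the barrier in electronic energy above the separated molecules at M06-2X/def2-TZVP//B3LYP-D3(BJ)/def2-SVP in the gas phase lies 5.9 kcal/mol over the calculated value.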